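What can be read off before any energy is named? The trifluoromethoxy member is drawn as `CC/[CH:5]=[N+:9](/C)[CH2-:2].C/[CH:4]=[CH:8]/OC(F)(F)F>>CC[C@H:5]1[N:9](C)[CH2:2][C@H:4](C)[C@H:8]1OC(F)(F)F`. The dipole `[CH2-:2]/[N+:9](C)=[CH:5]\CC` has an ethyl group on C5 and a methyl group on N9, and C2 is a bare methylene end. The alkene `C/[CH:4]=[CH:8]/OC(F)(F)F` has a methyl group on C4 and the trifluoromethoxy group on C8. In the cyanomethyl member the dipole stays as it was, and the alkene is `C/[CH:4]=[CH:8]/CC#N`, with the cyanomethyl group on C8. Two bonds form, C5-C8 and C2-C4, and a ring of five atoms closes. C5-N9 drops to a single bond, and so does C8-C4. The one change therefore sits on an atom that gains a bond. In one member an oxygen stands directly on C8, and in the other a methylene stands between C8 and the cyano group.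

What might that change do? The forecaster reasoned that the barrier would depend mainly on how readily the alkene takes up electron density from the dipole. It expected the cyano group to pull slightly on the double bond through the methylene. That pull should leave the alkene a slightly better acceptor. The forecaster thought the oxygen on C8 would push lone-pair density into the double bond and make the alkene a worse acceptor. The forecaster concluded that the cyanomethyl member would have the lower barrier and guessed at the size of the gap.

Any answer needs a measure: unless something else is named, barriers are counted from the separated molecules and given in electronic energy, in the gas phase, at ωB97M-V/def2-TZVP//B3LYP-D3(BJ)/def2-SVP. Each member's transition state is the endo one; the exo paths are not compared here. Endo and exo go by the alkene's methyl group here, and not by the group that is varied. On the order of the two members, the blind forecast that the cyanomethyl member would have the lower barrier does not hold: the barrier in electronic energy above the separated molecules at ωB97M-V/def2-TZVP//B3LYP-D3(BJ)/def2-SVP in the gas phase for the cyanomethyl member, 4.4 kcal/mol, is higher than that for the trifluoromethoxy member, 3.3 kcal/mol. The blind forecast of 2.0 kcal/mol for the gap by which the cyanomethyl member would lie below the other, both barriers taken in electronic energy above the separated molecules at ωB97M-V/def2-TZVP//B3LYP-D3(BJ)/def2-SVP in the gas phase, came out 3.1 kcal/mol too large. Put as one figure, the barrier in electronic energy above the separated molecules at ωB97M-V/def2-TZVP//B3LYP-D3(BJ)/def2-SVP in the gas phase of the cyanomethyl member lies 1.1 kcal/mol above that of the trifluoromethoxy member.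

What does each transition state look like? The group stands on C8, and the bond to ask about is C5-C8; its partner at the other end of the dipole is C2-C4. To say how far each has come, a scale is needed: bond orders are Wiberg bond orders in the IAO basis, at B3LYP-D3(BJ)/def2-SVP. At the transition state of the trifluoromethoxy member, C2-C4 and C5-C8 are about equally far along. At the transition state of the cyanomethyl member, C2-C4 and C5-C8 are about equally far along. And where on the path do the two saddle points lie? The transition state is early in both members. How do the members compare, bond by bond? The two members are about the same in the mean share of their change in bond order that the two forming bonds have made, the share of its change in bond order that C5-C8 has made, the share of its change in bond order that C2-C4 has made and the synchronicity, all at the transition state.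

Where does each step end? The reaction energy in electronic energy between the separate, relaxed molecules of the two sides at ωB97M-V/def2-TZVP//B3LYP-D3(BJ)/def2-SVP in the gas phase for the cyanomethyl member, -71.9 kcal/mol, is higher than that for the trifluoromethoxy member, -74.0 kcal/mol.

One check remains: what do the two barriers look like at the level of the geometries themselves? The barrier in electronic energy above the separated molecules at B3LYP-D3(BJ)/def2-SVP in the gas phase for the trifluoromethoxy member, -0.7 kcal/mol, and that for the cyanomethyl member, 0.2 kcal/mol, are about the same.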